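Notes to self on the formyl shift with ring closure, `C=[C:6](C/[CH:7]=[CH:1]\O)[CH:8]=O>>C=[C:6]1C[CH:7]1[CH:1](O)[CH:8]=O`.

On seeing the structures, the forecaster thought of a formyl group migrating across while a small ring closes, with nothing much to help it along. Reading the drawing for myself: the reactant `C=[C:6]([CH:8]=O)C/[CH:7]=[CH:1]\O` carries the aldehyde carbon C8 on C6, and a methylene group links C6 to C7. C7 is double-bonded to C1, and C1 bears the hydroxyl group. In the product `C=[C:6]1C[CH:7]1[CH:1](O)[CH:8]=O` C6 and C7 are joined, so a three-membered ring has closed, and the formyl group now stands on C1. The list of changes is then: C6-C7 forms, C8-C1 forms, C6-C8 breaks, and C1-C7 drops to a single bond. The reacting atoms C6, C7, C1 and C8 make up a ring of four atoms at the transition state.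

The forecaster reasoned that the hydroxyl group on C1 would make C7 nucleophilic and, mistakenly, that the aldehyde on C6 would make that carbon electrophilic (the electrophilic end of that alkene is in fact the terminal carbon). The ring-closing part was therefore expected to be the reasonable part. The migration was expected to be the costly part, since a carbon-carbon bond to a carbonyl carbon would have to give way while its replacement was only partly there. The forecaster judged the aldehyde carbon poorly suited to bridging, probably wrongly, as a migrating formyl group usually bridges well through its carbonyl π* orbital. A tight arrangement of C6, C7 and C1 was expected to add to the cost while C8 swings across. From all this the forecaster concluded that the barrier should lie above ordinary pericyclic values.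

On the look of the saddle point, the forecaster argued that the product would give up the conjugation between alkene and aldehyde and take on a small ring. The step should therefore cost energy, and the transition state was expected to be late, with product-like lengths. The forecaster thought that C6-C7 would be close to made, pushed by the enol. C8-C1 was expected to trail, since the formyl carbon would still be partly kept by C6.

Now the calculation, geometry to start with. The optimised saddle point has a C6-C7 distance of 1.77 Å at the transition state, against a C6-C7 distance of 1.47 Å at the product end of the path. For this ring-closing bond, the blind forecast of 1.95 Å for C6-C7 at the transition state was 0.18 Å too long. The migrating carbon comes next: the same structure shows a C8-C1 distance of 1.64 Å, and the end point has a C8-C1 distance of 1.53 Å at the product end of the path. The blind forecast of 2.10 Å for C8-C1 at the transition state was 0.46 Å too long. The bond being given up shows a C6-C8 distance of 1.71 Å, starting from a C6-C8 distance of 1.50 Å at the reactant end of the path.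

How far has each bond come? A convention to fix here: by bond order is meant the Wiberg bond order in the IAO basis, by charge the IAO charge, at B3LYP-D3(BJ)/def2-SVP. Going through the bonds, C6-C7 stands at 44% of its change in bond order at the transition state, and C8-C1 stands at 79% of its change in bond order. The blind forecast that C8-C1 would trail C6-C7 does not hold. For the breaking bond, C6-C8 stands at 34% of its change in bond order. The former double bond has a C1-C7 bond order of 1.06. Over the set, on average the three forming and breaking bonds stand at 52% of their change in bond order. As to where the saddle point sits on the path, the blind forecast that the transition state would be late does not hold: this is a central transition state.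

Sequence, for my own picture of the motion: along the path C8-C1 changes before C6-C7, and along the path C6-C8 lags behind C8-C1. Also worth noting that the path has a single stage.

Energies now, with the convention stated once: the level is ωB97M-V/def2-TZVP//B3LYP-D3(BJ)/def2-SVP in the gas phase and the energies are given in electronic energy, unless something else is named; a barrier is counted from the minimum at the reactant end of the path. The two ends of the path are separated by a reaction energy in electronic energy between the minima at the two ends of the path at ωB97M-V/def2-TZVP//B3LYP-D3(BJ)/def2-SVP in the gas phase that comes to 20.9 kcal/mol. Checking the climb with the other two functionals, I get a barrier of 79.1 kcal/mol in electronic energy above the minimum at the reactant end of the path at B3LYP-D3(BJ)/def2-SVP in the gas phase. The second check is a barrier of 77.3 kcal/mol in electronic energy above the minimum at the reactant end of the path at M06-2X/def2-TZVP//B3LYP-D3(BJ)/def2-SVP in the gas phase. The reference value is a barrier of 78.8 kcal/mol in electronic energy above the minimum at the reactant end of the path at ωB97M-V/def2-TZVP//B3LYP-D3(BJ)/def2-SVP in the gas phase. On that height, the blind forecast of 48.0 kcal/mol for the barrier in electronic energy above the minimum at the reactant end of the path at ωB97M-V/def2-TZVP//B3LYP-D3(BJ)/def2-SVP in the gas phase was 30.8 kcal/mol too low.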